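Look at the reactant `C[CH2:2][C:8](N)(N)[NH:1][CH3:7]` with me and follow three bonds. C8 carries two amino groups, the ethyl chain through C2, and N1, which in turn holds the carbon C7 with its hydrogen H7. On the product side you find `N[C-:8](N)[NH+:1]=[CH2:7]` and `C[CH3:2]`. What has happened? C8-C2 breaks, C7-H7 breaks, and C2-H7 forms, so the ethyl chain leaves as ethane, taking H7 along. In the drawing of the other product, N1 has a positive formal charge and a double bond to C7, while C8 has a negative one. Now the question that lets you estimate something with no computer at hand: which other reactions change the same bonds?

The members of the class share this much: C2-H7 forms, C8-C2 and C7-H7 break, and C8-N1 changes its bond order, from one reactant molecule, in the RGD1 data set, computed anew at B3LYP-D3(BJ)/def2-SVP. Nothing else is shared by rule. The numbers of the class are counted over 43 of the reactions of this class from the RGD1 data set that we have computed anew, each with a path of our own that joins its two ends.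

Before you lean on such a collection, ask how closely it predicts its own entries. For energies you need a convention, and it is this: barriers are counted from the minimum at the reactant end of the path; unless something else is named they are given in electronic energy, in the gas phase, at ωB97M-V/def2-TZVP//B3LYP-D3(BJ)/def2-SVP. The test of the card on itself yields a mean absolute error of 5.2 kcal/mol for the card's own estimate of the barrier in electronic energy (the median of the other members), each member left out in turn. Keep that figure beside whatever comes next.

Where does the collection sit on the energy scale? Its anchor is a median barrier of the class of 83.9 kcal/mol in electronic energy above the minimum at the reactant end of the path. Toward the bottom of the spread you meet a 10th-percentile barrier of the class of 74.2 kcal/mol.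

What does that say for our molecule? Here the class card's estimate of 84.1 kcal/mol for the barrier in electronic energy above the minimum at the reactant end of the path at ωB97M-V/def2-TZVP//B3LYP-D3(BJ)/def2-SVP in the gas phase, made without this reaction, came out 4.2 kcal/mol too high. Remember that this estimate is a statistic, and the saddle point of our own reaction had still to be located. Once it was, the result was a barrier of 79.9 kcal/mol in electronic energy above the minimum at the reactant end of the path at ωB97M-V/def2-TZVP//B3LYP-D3(BJ)/def2-SVP in the gas phase. And where does the path end? The two products lie at a reaction energy of 53.1 kcal/mol in electronic energy between the minima at the two ends of the path at ωB97M-V/def2-TZVP//B3LYP-D3(BJ)/def2-SVP in the gas phase.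

Now the geometry, bond by bond. Take the breaking carbon-carbon bond. The collection spans a 10th-percentile C8-C2 length of 2.18 Å at the transition states of the class and a 90th-percentile C8-C2 length of 2.70 Å. For our case, the class card's estimate of 2.60 Å for C8-C2 at the transition state, made without this reaction, came out 0.04 Å too short. The optimised saddle point has C8-C2 at 2.64 Å at the transition state.

Then the hydrogen on its way between two carbons. On the side it leaves, the spread starts with a 10th-percentile C7-H7 length of 1.31 Å at the transition states of the class, and the class card's estimate of 1.35 Å for C7-H7 at the transition state, made without this reaction, came out 0.02 Å too short. On the side it approaches, the spread reaches a 90th-percentile C2-H7 length of 1.53 Å at the transition states of the class, and the class card's estimate of 1.47 Å for C2-H7 at the transition state, made without this reaction, came out 0.02 Å too short. The located structure itself shows C7-H7 at 1.37 Å at the transition state and C2-H7 at 1.49 Å.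

How far has each bond come along? To speak of that you need a measure: the bond orders are of Wiberg's kind, in the IAO basis, at B3LYP-D3(BJ)/def2-SVP. By that measure, at the transition state, C2-H7 is less advanced than C8-C2. Likewise, at the transition state, C7-H7 is less advanced than C8-C2. And where along the path does the saddle point lie? In the calculation, the transition state is central.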